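The question: which bonds change in `[CH2:1]=[S+:9][O-:3].COC(=O)[C:2]#[C:5]C(F)(F)F>>COC(=O)[C:2]1=[C:5](C(F)(F)F)[O:3][S:9][CH2:1]1`, and how high is the barrier of this step?

Two bonds have to be made, C1-C2 and O3-C5, and no bond has to be broken outright: C1-S9 drops to a single bond and C2-C5 drops to a double bond. S9-O3 is drawn as a single bond on both sides of the arrow.

Now the partners. `[CH2:1]=[S+:9][O-:3]` is a chain of three heavy atoms: C1 is a methylene end, double-bonded to S9, and S9 carries a single bond to O3. As drawn, S9 bears a formal plus charge and O3 a formal minus charge. The two ends of this chain are C1 and O3, and S9 stands between them. `COC(=O)[C:2]#[C:5]C(F)(F)F` is an alkyne with two different substituents: C2 bears the ester group and C5 bears the trifluoromethyl group.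

Each chain end meets one alkyne carbon: C1 joins C2, the carbon with the ester group, and O3 joins C5, the carbon with the trifluoromethyl group. The three-atom chain and the two alkyne carbons thus close a ring of five atoms in the product, and around it run C1, C2, C5, O3 and S9. In `COC(=O)[C:2]1=[C:5](C(F)(F)F)[O:3][S:9][CH2:1]1`, C2 and C5 share the double bond of the ring, C1 is a ring methylene between S9 and C2, and S9 links C1 to O3. The formal charges of the partner are gone: S9 is drawn neutral with its two single bonds to C1 and O3, and O3 is drawn neutral with its two single bonds to S9 and C5. The ester group stays on C2 and the trifluoromethyl group stays on C5, and the two hydrogens of C1 stay in place. Both new bonds belong to the same step, and at its saddle point the reacting atoms form a ring of five atoms.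

Each number in a solvent rests on single points at the gas-phase geometries, in electronic energy at B3LYP-D3(BJ)/def2-SVP, and is set against the gas phase; the barrier is counted from the complex of the two partners; up to 0.5 kcal/mol counts as about the same. The calculation finds a barrier of 13.1 kcal/mol in the gas phase. For acetonitrile, the conductor-like model raises the barrier by 0.1 kcal/mol; SMD lowers it by 0.4 kcal/mol: both count as about the same as in the gas phase. For toluene, the conductor-like model raises the barrier by 0.1 kcal/mol; SMD lowers it by 0.3 kcal/mol: both count as about the same as in the gas phase. In the conductor-like model the barrier comes out about the same in acetonitrile and in toluene: 0.0 kcal/mol apart. Charges are IAO charges. The labelled atoms are the methylene carbon C1, S9 and O3 of the three-atom chain, and the alkyne carbons C2 and C5; at them C1-C2 and O3-C5 form, C1-S9 drops to a single bond and C2-C5 drops to a double bond. Signs aside, the labelled atoms bear 0.37 e less charge at the transition state than at the reactant end of the path. Take 100 steps computed alike whose labelled atoms bear over 0.10 e less charge, signs aside, at the transition state: acetonitrile in the conductor-like model lowers the barrier in 30 of them, leaves it about the same in 35 and raises it in 35; this step is among the 35 with about the same barrier; in SMD acetonitrile leaves this step's barrier about the same.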